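Groups as drawn, read straight off `C/[N:4]=[C:2](\C1CCC1)[C:5](C)=[N+:9]=[N-:8]>>C[n:4]1[c:2](C2CCC2)[c:5](C)[n:9][n:8]1`: N4 carries a methyl group, C2 carries a cyclobutyl group, and C5 carries a methyl group. As drawn, from left to right, this step is a ring closure of an alpha-diazoimine to a 1,2,3-triazole.

The reactant, `C/[N:4]=[C:2](/[C:5](C)=[N+:9]=[N-:8])C1CCC1`, holds one ring, the four-membered carbon ring of the cyclobutyl group, and that ring stays out of the bond changes. The reacting part is an open chain of five atoms: N4, C2, C5, N9, N8. N4 is the imine nitrogen, joined by a double bond to C2. C2 is joined by a single bond to C5. C5 is the diazo carbon, with a double bond to N9, and N9 has a double bond to N8. N9 bears the formal plus charge and N8 the formal minus charge. N8 carries no substituent, and neither does N9. Three atoms, C2, C5 and N9, lie between N4 and N8, so a bond between those two chain ends closes a ring.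

One bond forms in this step, N4-N8, and none breaks. N4-C2 drops to a single bond. C2-C5 rises to a double bond. C5-N9 drops to a single bond.

The product, `C[c:5]1[n:9][n:8][n:4](C)[c:2]1C1CCC1`, has a new five-membered ring made of N4, C2, C5, N9 and N8, with no formal charge left on N9 or N8, and N4 now bonded to three atoms: its methyl carbon, C2 and N8.

Geometries from B3LYP-D3(BJ)/def2-SVP; on them electronic energies in the gas phase, barriers from the reactant at its lowest located minimum. At B3LYP-D3(BJ)/def2-SVP this step's barrier is 8.5 kcal/mol, at B3LYP-D3(BJ)/def2-TZVP 9.2 kcal/mol: a move by +0.7 kcal/mol. Over 65 steps of the class, computed alike, that change has a median of +1.0 kcal/mol; its middle eight tenths run from +0.4 kcal/mol to +1.3 kcal/mol: this step lies inside that span. For a next step of this class computed alike: add the class's median to the barrier at B3LYP-D3(BJ)/def2-SVP and allow for 0.6 kcal/mol: in eight of ten or more of these steps the sum lay that near the barrier at B3LYP-D3(BJ)/def2-TZVP. For this step too the sum came within the allowance: 9.5 kcal/mol, 0.3 kcal/mol from its barrier at B3LYP-D3(BJ)/def2-TZVP; without the median added the miss is 0.7 kcal/mol; this step is itself among the 65 steps counted.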